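The step `COC(OC)[C:2](=[O:1])[CH2:8][Si:6](C)(C)C>>COC(OC)[C:2]([O:1][Si:6](C)(C)C)=[CH2:8]` has one bond to make, Si6-O1, and one to break, Si6-C8. The step drawn here, read from left to right, is a 1,3-shift of a silyl group from carbon to oxygen.

The reactant `COC(OC)[C:2](=[O:1])[CH2:8][Si:6](C)(C)C` is a ketone whose carbonyl carbon, C2, carries O1 by a double bond and has two carbon neighbours. One neighbour is the methylene carbon C8, which bears two hydrogens and the trimethylsilyl group through Si6. The other neighbour is an unlabelled carbon bearing one hydrogen and two methoxy groups, the centre of a dimethyl acetal. Si6 has four carbon neighbours in the reactant: three methyl groups and C8. O1 is a terminal atom, bonded to C2 alone. The chain C8, C2, O1 links the atom that gives up silicon to the atom that receives it, with C2 between them. Neither molecule as drawn has a ring, and no atom carries a formal charge. Two further bonds change their drawn order. C8-C2 rises to a double bond, and C2-O1 drops to a single bond. The methyl groups on Si6, the methoxy groups and the hydrogen of the acetal carbon take no part: none of their bonds stands among those that change. The product `[CH2:8]=[C:2]([O:1][Si:6](C)(C)C)C(OC)OC` is a silyl enol ether, in which O1 bears Si6 and C2, and C8 is a terminal methylene end.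

Geometries from B3LYP-D3(BJ)/def2-SVP; on them electronic energies in the gas phase, barriers from the reactant at its lowest located minimum. This step's barrier reads 39.0 kcal/mol at B3LYP-D3(BJ)/def2-SVP and 36.4 kcal/mol at B3LYP-D3(BJ)/def2-TZVP, a move by -2.6 kcal/mol. The 118 steps of its class computed alike show -1.6 kcal/mol in the median for that change, eight of ten between -2.1 kcal/mol and -1.2 kcal/mol: this step lies under the lower end of that span. In eight of ten or more of these steps the class's median, added to the barrier at B3LYP-D3(BJ)/def2-SVP, gave the barrier at B3LYP-D3(BJ)/def2-TZVP to within 0.5 kcal/mol: on a next step of the class computed alike allow for that much. On this step itself 39.0 kcal/mol with the median added gives 37.4 kcal/mol, 1.0 kcal/mol from the 36.4 kcal/mol at B3LYP-D3(BJ)/def2-TZVP: outside that allowance; taken as it is, the barrier at B3LYP-D3(BJ)/def2-SVP misses that at B3LYP-D3(BJ)/def2-TZVP by 2.6 kcal/mol; this step is itself among the 118 steps counted.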